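Student: When these two molecules join into a ring, where on the path is the top, and do the two new bonds close as a pair or in turn?

Let us begin at the reactant end, with both molecules still whole. One partner is `Cl[C:1]#[N+:3][O-:8]`. It is a chain of three reacting atoms: C1 carries a chlorine and is drawn with a triple bond to N3, N3 bears a formal positive charge, and O8 at the end bears a formal negative charge. The other partner is `CC(=O)/[CH:5]=[CH:7]/N(C)C`. Here C5 and C7 share a double bond; C5 carries the acetyl group and C7 carries the dimethylamino group.

Now look at the product, `CC(=O)[C@H:5]1[C:1](Cl)=[N:3][O:8][C@@H:7]1N(C)C`. It holds a ring of five atoms: C1, N3, O8, C7 and C5. Reading one drawing against the other tells us what has to happen. C1-C5 forms. O8-C7 forms. C1-N3 drops to a double bond, and C5-C7 drops to a single bond. The chlorine stays on C1, the acetyl group stays on C5, and the dimethylamino group stays on C7. At the transition state the reacting atoms form a ring of five atoms, with the carbonyl of the acetyl group s-cis to the C5-C7 double bond.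

That leaves your questions open, and the drawings alone do not answer them. How high is the top of the path? Where does it lie in the stretch in which the bonds change? Do the two new bonds change as a pair, or one after the other?

To follow the path we need two conventions. For the energies, barriers are counted from the complex of the two partners; unless something else is named they are given in electronic energy, in the gas phase, at B3LYP-D3(BJ)/def2-SVP. For the bonds, charges are IAO charges and bond orders are Wiberg bond orders in the IAO basis.

Start at the reactant end of the stretch and look at the two gaps that must close, from C1 to C5 and from O8 to C7. In the calculation, 1% into the stretch of the path in which the bonds change, the electronic energy at B3LYP-D3(BJ)/def2-SVP in the gas phase stands at 6.6 kcal/mol above the complex of the two partners; C1-C5 is 2.57 Å long (bond order 0.07), O8-C7 is 2.82 Å long (0.04).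

Next comes the top itself. The computed path shows a barrier in electronic energy above the complex of the two partners at B3LYP-D3(BJ)/def2-SVP in the gas phase that comes to 9.2 kcal/mol. On the same geometries, a second level gives a barrier in electronic energy above the complex of the two partners at ωB97M-V/def2-TZVP//B3LYP-D3(BJ)/def2-SVP in the gas phase that comes to 13.7 kcal/mol. As for its place, the transition state lies at 20% of the stretch of the path in which the bonds change.

Now walk on past the top to the middle of the stretch, and look again at the same two contacts, each with its length and its bond order, and at the energy beside them. There, 50% into the stretch of the path in which the bonds change, the electronic energy at B3LYP-D3(BJ)/def2-SVP in the gas phase stands at 3.1 kcal/mol below the complex of the two partners; C1-C5 is 1.76 Å long (bond order 0.76), O8-C7 is 2.38 Å long (0.29).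

Set the two points side by side yourself, contact by contact, and read off what has happened to each. Your last question was about the sequence of the two new bonds, and the calculation settles it: along the path O8-C7 lags behind C1-C5.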